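In `COC[N+:9]([BH3-:8])=[C:5](C)C>>COC[N:9]([BH2:8])[CH:5](C)C`, the H8-C5 bond forms and the B8-H8 bond breaks, and C5-N9 drops to a single bond in the same step: H8 passes from boron B8 to carbon C5, and both of these atoms are joined to nitrogen N9. The reactant is an overall neutral molecule with two formal charges, positive on N9 and negative on B8. N9 carries three substituents: B8, C5 through a double bond, and a methoxymethyl group, whose methylene end is attached to N9 and whose oxygen bears a methyl group. B8 bears H8 and two further hydrogens, with N9 as its fourth neighbour. C5 bears two methyl groups and has no hydrogen in the reactant. In the product the formal charges are gone; B8 now bears two hydrogens, and C5 bears the former H8 beside its two methyl groups.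

Of this reaction's class 57 reactions are computed by us and summarised on a card (the numbers of one class's reactions, counted together); each is, as drawn, a hydride shift from boron to carbon in the Lewis adduct of a borane and an imine; they all start from the adduct of borane, dimethylborane, or another borane with a hydrogen on boron, and the N-methylimine of cyclobutanone, an imine of formaldehyde, an imine of acetone, or an N-methyl ketimine with two identical carbon groups on the imine carbon, and have their barrier counted from that adduct, not from the free reactants. All energies here are electronic, at ωB97M-V/def2-TZVP//B3LYP-D3(BJ)/def2-SVP in the gas phase, and a barrier is measured from the minimum at the reactant end of the path. The card's barriers: median 25.1 kcal/mol; eight in ten from 20.9 kcal/mol to 28.8 kcal/mol. With each member left out in turn, the median of the others misses its barrier by 2.6 kcal/mol on the mean and comes within two kcal/mol for 49% of them. This reaction's own estimate, made without it, is 25.1 kcal/mol. This reaction's own calculation finds a barrier of 24.3 kcal/mol. Among the card's barriers this one lies inside the span that holds eight of ten. The estimate came out 0.8 kcal/mol too high, a miss smaller than the card's mean error of 2.6 kcal/mol. At the saddle point, H8-C5 spans 1.88 Å to 1.99 Å over the card's middle eight tenths, is estimated at 1.93 Å and calculated at 1.91 Å; B8-H8 spans 1.25 Å to 1.27 Å over the card's middle eight tenths, is estimated at 1.26 Å and calculated at 1.26 Å.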